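In `c1ccc(/[N:3]=[CH:8]/[O:9][c:4]2ccccc2)cc1>>c1ccc([N:3]([CH:8]=[O:9])[c:4]2ccccc2)cc1`, a phenyl ring sits on N3, and a second phenyl ring sits on O9, joined to it through the ring carbon C4. The ring atoms on either side of C4 carry hydrogen, and neither ring has a substituent of any other kind. Between N3 and O9 stands C8, a carbon with one hydrogen, a double bond to N3 and a single bond to O9. N3 has no hydrogen: its two neighbours are C8 and a carbon of its own phenyl ring. O9 has two neighbours as well, C8 and C4. The reacting atoms lie along one open chain, C4, O9, C8, N3, and the two ends of that chain are the atoms that become bonded. In the reaction the phenyl ring moves from oxygen to nitrogen: C4-O9 breaks and C4-N3 forms. Along the same chain O9-C8 rises to a double bond, and C8-N3 drops to a single bond. What is new in the product is a nitrogen with three carbon neighbours, two phenyl rings and the formyl carbon C8, and a carbonyl oxygen O9 with C8 as its one neighbour. We have computed 54 reactions of this reaction's class ourselves and counted them into a card (a summary in numbers, counted over reactions of one class); as drawn, each of them is a Chapman rearrangement; they all start from an imidate with an aromatic ring on its oxygen and a carbon group on its nitrogen. The level is ωB97M-V/def2-TZVP//B3LYP-D3(BJ)/def2-SVP in the gas phase, the energies are electronic, and a barrier counts from the minimum at the reactant end of the path. The card's median barrier is 44.4 kcal/mol, and eight of ten of its barriers lie between 39.5 kcal/mol and 46.8 kcal/mol. As an estimate for a member left out, the median of the others has a mean absolute error of 2.8 kcal/mol; for 39% of the members it lies within two kcal/mol. The estimate for this reaction is 44.3 kcal/mol: the median of the members beside it. Computed, this reaction's barrier comes to 46.0 kcal/mol. Among the card's barriers this one lies inside the span that holds eight of ten. By 1.7 kcal/mol the estimate is too low: a miss smaller than the card's mean error, 2.8 kcal/mol. At the saddle point, C4-N3: between 1.80 Å and 1.93 Å in eight of ten of the card's reactions, 1.89 Å by the card's estimate, 1.92 Å in the calculation; C4-O9: between 1.68 Å and 1.82 Å in eight of ten of the card's reactions, 1.77 Å by the card's estimate, 1.81 Å in the calculation.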